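Student: When somebody quotes "the barrier" for this cycloaddition, which number is meant?

Tutor: Start with the structures. The first molecule, `CN(C)C(=O)[CH:8]=[N+:9]=[N-:5]`, has a chain of three atoms, C8, N9 and N5. C8 carries one hydrogen and the carbonyl carbon of a dimethylamide group, and N5 is the open end of the chain. The second molecule, `C1[CH:3]=[CH:2]1`, is a ring of three carbons in which C3 and C2 share the double bond and the remaining carbon is a methylene. In the product `CN(C)C(=O)[C@@H:8]1[N:9]=[N:5][C@H:2]2C[C@@H:3]12` C8-C3 forms and N5-C2 forms, while C3-C2 and C8-N9 drop to single bonds. At the saddle point the reacting atoms form a ring of five atoms, with the amide carbonyl group s-cis to the reacting C8-N9 double bond.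

From the structures alone, the forecaster reasoned that the amide group should make C8 a poorer nucleophile than in a plain diazoalkane. It reasoned that the high occupied orbital of the small ring would still pair well with the dipole's low vacant orbital. The forecaster thought that C2 and C3 are already bent toward the shape they need, so that bending them further should cost almost nothing. An easy climb was therefore expected. For the reaction energy, the forecaster argued that two new single bonds replacing two pi bonds should release much energy, and that relief of the small ring should add to this. It thought that the lost conjugation with the amide would take a little back.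

Now we need a convention: energies are given in electronic energy at ωB97M-V/def2-TZVP//B3LYP-D3(BJ)/def2-SVP in the gas phase, unless something else is named, and a barrier is counted from the separated molecules. For this saddle point the calculation finds a barrier in electronic energy above the separated molecules at ωB97M-V/def2-TZVP//B3LYP-D3(BJ)/def2-SVP in the gas phase that comes to 11.9 kcal/mol. On the height of the climb, the blind forecast of 9.0 kcal/mol for the barrier in electronic energy above the separated molecules at ωB97M-V/def2-TZVP//B3LYP-D3(BJ)/def2-SVP in the gas phase came out 2.9 kcal/mol too low. The two sides are separated by a reaction energy in electronic energy between the separate, relaxed molecules of the two sides at ωB97M-V/def2-TZVP//B3LYP-D3(BJ)/def2-SVP in the gas phase that comes to -60.8 kcal/mol. The blind forecast of -58.0 kcal/mol for the reaction energy in electronic energy between the separate, relaxed molecules of the two sides at ωB97M-V/def2-TZVP//B3LYP-D3(BJ)/def2-SVP in the gas phase came out 2.8 kcal/mol too high.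

The same geometries can be given to other levels of theory, and then the barrier in electronic energy above the separated molecules in the gas phase, always with the saddle point and the minima on both sides as optimised at B3LYP-D3(BJ)/def2-SVP, comes to 8.1 kcal/mol at B3LYP-D3(BJ)/def2-SVP, 7.0 kcal/mol at B3LYP-D3(BJ)/6-31G(d), 7.3 kcal/mol at PBE0-D3(BJ)/def2-SVP, 12.0 kcal/mol at ωB97X-D/6-311+G(d,p) and 11.9 kcal/mol at ωB97M-V/def2-TZVP. Each can be held against the geometry's own level. A change of basis set comes next: set against B3LYP-D3(BJ)/def2-SVP, B3LYP-D3(BJ)/6-31G(d)//B3LYP-D3(BJ)/def2-SVP lowers the barrier, counted from the separated molecules, by 1.1 kcal/mol, both in electronic energy in the gas phase. With another functional, set against B3LYP-D3(BJ)/def2-SVP, PBE0-D3(BJ)/def2-SVP//B3LYP-D3(BJ)/def2-SVP moves the barrier, counted from the separated molecules, by 0.8 kcal/mol, which counts as about the same, both in electronic energy in the gas phase. Finally, set against B3LYP-D3(BJ)/def2-SVP, ωB97X-D/6-311+G(d,p)//B3LYP-D3(BJ)/def2-SVP raises the barrier, counted from the separated molecules, by 3.9 kcal/mol, both in electronic energy in the gas phase.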